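Which groups surround the reacting atoms in `C(N(C(c1c(noc1C)-c1ccccc1)=O)c1ccc(c([c:2]1)C)C(C)C)[CH:7]=[CH2:6]>>CC(c1c(C)[c:2]2[CH2:6][CH:7]CN(c2cc1)C(=O)c1c(onc1-c1ccccc1)C)C`? The radical carbon C2 lies in the aryl ring between the carbon bearing the methyl group and the carbon bearing the amide nitrogen. That nitrogen also carries the isoxazole carbonyl group and the allyl group. C6 is the terminal methylene of the allyl group, and C7 is its inner alkene carbon.

What has to change? One bond forms, C6-C2, and C6-C7 becomes single. In the product C7 carries the radical. The drawing shows a closure of a six-membered ring by an aryl radical at an allyl group.

How tight and how costly should this closure be? The forecaster reasoned that an aryl radical was very reactive and that trading a pi bond for a carbon-carbon sigma bond would release much energy. It reasoned that the transition state should therefore be early, with a long forming bond. The forecaster argued that the tether would add cost in bringing C6 over the radical orbital. Freezing the rotations of the allyl group should add to the free energy as well. It expected the forming bond to be slightly tighter than in an intermolecular addition.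

How far apart are the reacting atoms at the saddle point? The optimised structure shows a C6-C2 distance of 2.32 Å in the transition state, alongside C6-C7 measuring 1.35 Å at the saddle. The guess of 2.27 Å for C6-C2 turned out 0.05 Å too short. For comparison, the computation yields a C6-C7 distance of 1.32 Å at the path's reactant end. The new bond stands with a C6-C2 distance of 1.52 Å in the path's last minimum, next to C6-C7 measuring 1.49 Å at the product end.

How high is the barrier? Counting starts at the minimum at the start of the path, with gas-phase free energy (Grimme's treatment of low modes, 298 K, 1 atm). Behind the coordinates and energies stands a neural network potential named OrbMol v2. The closure has a barrier that comes to 10.6 kcal/mol. The blind forecast of 11.0 kcal/mol for the barrier turned out 0.4 kcal/mol too high. The barrier belongs to one starting conformer.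

Where does the step finish? The calculation places it at a reaction energy of -30.8 kcal/mol from start to end of the path. The potential imitates ωB97M-V/def2-TZVPD.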